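How high is the barrier of the step `Br/[CH:7]=[CH:6]/[CH:3]=[CH2:4].O=C1CCC[C:1](Cl)=[CH:9]1>>O=C1CCC[C@:1]2(Cl)[CH2:4][CH:3]=[CH:6][C@@H:7](Br)[C@H:9]12`, how long are its two forming bonds at the transition state, and where on the path does that transition state stand?

On seeing the two structures, the forecaster reasoned that the carbonyl of the ring ketone would pull density away from C1 and C9. The step drawn here, read from left to right, is a Diels-Alder reaction. Partner A is `[CH2:4]=[CH:3]/[CH:6]=[CH:7]/Br`, which bears C3, C4, C6 and C7, and partner B is `O=C1[CH:9]=[C:1](Cl)CCC1`, which bears C1 and C9. The drawn product has C4-C1 and C7-C9 as its two new bonds; C3-C6 rises to a double bond, while C4-C3, C6-C7 and C1-C9 each drop to a single bond.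

The forecaster reasoned that partner A would act as the donor and partner B as the acceptor. It argued that the unsubstituted end C4 would be the most nucleophilic carbon and would attack C1 as the most electrophilic position of partner B. The forecaster concluded that C4-C1 should be the shorter of the two forming bonds. C7-C9 should stay longer because it joins two substituted carbons under a weaker electronic drive. The forecaster reasoned that the chlorine on C1 would hold C4 somewhat farther away. It expected the barrier to lie somewhat above that of an unsubstituted pair of the same kind, because the chlorine on C1 would hinder the better-formed bond and the bromine on C7 would get in the way as well. The forecaster pictured long new bonds and a partly bent partner A, and it concluded that the transition state would stand in the middle of the path.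

Now the calculation. What follows is electronic energy at ωB97M-V/def2-TZVP on geometries from B3LYP-D3(BJ)/def2-SVP in the gas phase, with each barrier counted from the separated molecules, wherever nothing else is named. The step as a whole comes with a reaction energy of -43.2 kcal/mol in electronic energy between the separate, relaxed molecules of the two sides at ωB97M-V/def2-TZVP//B3LYP-D3(BJ)/def2-SVP in the gas phase. A first figure for the climb is an 18.9 kcal/mol barrier in electronic energy above the separated molecules at B3LYP-D3(BJ)/def2-SVP in the gas phase. The figure that answers the question is a 26.4 kcal/mol barrier in electronic energy above the separated molecules at ωB97M-V/def2-TZVP//B3LYP-D3(BJ)/def2-SVP in the gas phase. The blind forecast of 23.0 kcal/mol for the barrier in electronic energy above the separated molecules at ωB97M-V/def2-TZVP//B3LYP-D3(BJ)/def2-SVP in the gas phase proved 3.4 kcal/mol too low.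

The cost of reshaping partner A is an electronic distortion energy of partner A of 19.7 kcal/mol at B3LYP-D3(BJ)/def2-SVP in the gas phase. Partner B comes with an electronic distortion energy of partner B of 17.2 kcal/mol at B3LYP-D3(BJ)/def2-SVP in the gas phase. Against these stands an electronic interaction energy of -18.1 kcal/mol between the two distorted partners at the transition state at B3LYP-D3(BJ)/def2-SVP in the gas phase.

Next comes the geometry of the saddle point, which has a single imaginary frequency of 466i cm-1. The path runs in one stage. The optimised transition state shows a C4-C1 distance of 2.10 Å at the transition state. The forecast of 2.22 Å for C4-C1 proved 0.12 Å too long, which counts as a hit. The other forming bond appears as a C7-C9 distance of 2.44 Å. The forecast of 2.48 Å for C7-C9 proved 0.04 Å too long, which counts as a hit. The product end of the path has a C4-C1 distance of 1.55 Å at the product end of the path and a C7-C9 distance of 1.55 Å.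

The last question concerns the position of the transition state on the path. Charges are IAO charges and bond orders are Wiberg bond orders in the IAO basis, at B3LYP-D3(BJ)/def2-SVP. The two forming bonds appear as C4-C1 with a bond order of 0.44 at the transition state and C7-C9 with a bond order of 0.27. The chain of partner A carries C4-C3 with a bond order of 1.44, C3-C6 with a bond order of 1.39 and C6-C7 with a bond order of 1.50. The ring of partner B contributes C1-C9 with a bond order of 1.39. C4-C1 stands at 45% of its change in bond order, and C7-C9 stands at 28% of its change in bond order. The two forming bonds have made 36% of their change in bond order on average. The calculation adds a synchronicity of 0.76 at the transition state. The blind forecast that the transition state would be central does not hold: this is an early transition state.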